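`c1ccc([C:5]#[N+:2][CH2-:1])cc1.CCOC[C:9]#[CH:6]>>CCOC[C:9]1=[CH:6][C:5](c2ccccc2)=[N:2][CH2:1]1`

`c1ccc([C:5]#[N+:2][CH2-:1])cc1.COCC[C:9]#[CH:6]>>COCC[C:9]1=[CH:6][C:5](c2ccccc2)=[N:2][CH2:1]1`

Read from left to right, both reactions drawn here are of one class: each is a 1,3-dipolar cycloaddition of a nitrile ylide to an alkyne.

The nitrile ylide is the same molecule in both reactions: a phenyl ring stands on C5, C5 is joined to N2, and N2 is joined to the methylene end C1, with the positive formal charge drawn on N2 and the negative one on C1. The alkyne partner is terminal in both cases: C6 carries a hydrogen atom, and C9 carries a methylene group. The same two bonds form in both reactions, C5-C6 and C1-C9, and no bond breaks as drawn. C6-C9, a triple bond in the alkyne, is a double bond in the product.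

The one group that is changed stands on the methylene group attached to C9. In the ethoxy member that methylene carries an ethoxy group, with the ether oxygen two bonds from C9. In the methoxymethyl member it carries a methoxymethyl group, with the ether oxygen three bonds from C9. The changed group thus stands not on a bond-forming atom but on a neighbour of one, the methylene, and the two alkynes are isomers.

Each product is a five-membered ring of C1, N2, C5, C6 and C9. The phenyl ring stands on C5, the ether side chain on C9, and C1 is a ring methylene between N2 and C9. A carbon-nitrogen double bond at C5 completes the ring.

Gaps of 1.0 kcal/mol or less are left uncalled; electronic energy and the gas phase apply to every barrier here; a barrier means, for both members, the height above the separated molecules; no structure is optimised anew for either level: the geometries are those of B3LYP-D3(BJ)/def2-SVP.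

The ethoxy member's barrier stands at 5.1 kcal/mol and the methoxymethyl member's at 8.1 kcal/mol at B3LYP-D3(BJ)/def2-SVP: the two lie 3.0 kcal/mol apart, and the ethoxy member has the lower barrier.

At B3LYP-D3(BJ)/def2-TZVP the barrier is 6.7 kcal/mol for the ethoxy member and 10.0 kcal/mol for the methoxymethyl member: the two lie 3.3 kcal/mol apart, and the ethoxy member has the lower barrier.

Going from B3LYP-D3(BJ)/def2-SVP to B3LYP-D3(BJ)/def2-TZVP, the barrier of the ethoxy member moves by +1.6 kcal/mol, that of the methoxymethyl member by +1.9 kcal/mol; the gap between the two, counted as the methoxymethyl member's barrier less the ethoxy member's, changes from +3.0 kcal/mol to +3.3 kcal/mol, by 0.3 kcal/mol.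

With 242 pairs of 245 reactions of this class counted, a single barrier moves by a median of 1.6 kcal/mol, the gap of a pair by a median of 0.2 kcal/mol, signs left aside; eight of ten gaps stay within 0.6 kcal/mol; where the gap is called at B3LYP-D3(BJ)/def2-SVP, in 167 pairs, the order holds at B3LYP-D3(BJ)/def2-TZVP in 149, turns in none and is too close to call in 18; the class's count takes in this pair too.

Turning to a further pair of the class, the estimate of the gap at B3LYP-D3(BJ)/def2-TZVP is the gap at B3LYP-D3(BJ)/def2-SVP, to within 0.6 kcal/mol in eight cases of ten; the barriers themselves move at least twice as far: 1.6 kcal/mol in the median against 0.2 kcal/mol; these numbers are on the change of level alone, not on how true either level is.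

This pair's own move of the gap, 0.3 kcal/mol, lies within the 0.6 kcal/mol that covers eight cases of ten; the order of the two holds, with the ethoxy member the lower at B3LYP-D3(BJ)/def2-SVP as at B3LYP-D3(BJ)/def2-TZVP.

How often such an estimate holds was counted on some computed cases of the class; for further cases it may hold less often.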